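One bond has to be made and one has to be broken in `C=[CH:6][CH:2](C)[N:9]=[C:8]=O>>C=[CH:6][C:8](=O)/[N:9]=[CH:2]/C`. C6-C8 forms. C2-C6 breaks. Its class: steps of two public data sets, computed anew, in which bonds between the same elements form, break and change their order in the same pattern.

What is the reactant? It is an open-chain isocyanate. C2 is a saturated carbon with four neighbours: a methyl group, a hydrogen, N9 and C6. C6 is the inner carbon of a vinyl group; it bears one hydrogen and has a double bond to a terminal methylene carbon. N9 has a double bond to C8, and C8 has a second double bond, to oxygen. C8 bears no hydrogen.

What travels in this step? The vinyl group, attached through C6, passes from C2 to C8. The methyl group and the hydrogen remain on C2, the oxygen remains on C8, and N9 remains between C2 and C8. The vinyl double bond is drawn the same on both sides of the reaction.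

What happens to the two bonds at the nitrogen? C2-N9 rises to a double bond. N9-C8 drops to a single bond. Both pairs of atoms stay bonded through the step.

Which atoms make up the ring of the reacting atoms? At the saddle point C2, N9, C8 and C6 form a ring of four atoms.

What is new in the product? It is an acyl imine: C8 is now a carbonyl carbon bearing the vinyl group and N9, and C2 is now an imine carbon.

Both barriers are electronic energies in the gas phase, counted from the minimum at the reactant end of the path, on geometries from B3LYP-D3(BJ)/def2-SVP. Between M06-2X/def2-TZVP and ωB97M-V/def2-TZVP this step's barrier moves by -2.0 kcal/mol: from 79.7 kcal/mol to 77.7 kcal/mol. Over 135 steps of the class, computed alike, that change has a median of +0.7 kcal/mol; its middle eight tenths run from -1.7 kcal/mol to +2.5 kcal/mol: this step lies under the lower end of that span. In eight of ten or more of these steps the class's median, added to the barrier at M06-2X/def2-TZVP, gave the barrier at ωB97M-V/def2-TZVP to within 2.4 kcal/mol: on a next step of the class computed alike allow for that much. For this step the sum is 80.4 kcal/mol and the barrier at ωB97M-V/def2-TZVP 77.7 kcal/mol: 2.7 kcal/mol apart, outside the allowance; without the median added the miss is 2.0 kcal/mol; this step is itself among the 135 steps counted.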